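A: In `c1c2c(n(C(C)C)cc2-c2nc3c(n[c:5]2[Cl:7])cccc3)ccc1Br.C[NH:9]C>>[NH+:9](C)([c:5]1nc2c(cccc2)nc1-c1cn(C(C)C)c2c1cc(Br)cc2)C.[Cl-:7]` the bond C5-N9 forms and the bond C5-Cl7 breaks.

B: What do the drawn structures show at those atoms?

A: C5 is a member of a six-membered ring with two nitrogens. It bears chlorine and is bonded to one ring nitrogen and to the ring carbon that carries the other ring system. N9 carries two methyl groups and one hydrogen. In the product N9 bears a positive charge and keeps that hydrogen, and chlorine appears as chloride. The step is an attack by a neutral amine on a chlorine-bearing heteroaryl carbon.

B: How high is the barrier of this step? Is there one figure for it or several, and what separates them?

A: Fix the convention for the first figure: the zero is the separate molecules, in gas-phase electronic energy, where nothing else is named. The source of both energies and geometries is OrbMol v2, a neural network potential. The saddle point of this step has a 15.2 kcal/mol barrier above the isolated molecules, in electronic energy. The path was followed from a single initial conformer.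

B: That is the bare electronic energy. Which kind of energy comes next?

A: Free energy, with the low modes treated after Grimme. In that treatment each vibration's entropy lies between that of a harmonic oscillator and that of a free rotor, the softer the vibration the closer to the rotor, while zero-point energy and enthalpy stay harmonic.

B: What does that do to the figure?

A: Free energy (298 K, 1 atm, Grimme's treatment of low modes) in place of electronic energy raises the barrier measured from the isolated molecules by 13.9 kcal/mol. The saddle point then has a 29.1 kcal/mol barrier above the separated molecules, in free energy.

B: The count so far has used one zero. How far away does the other zero lie?

A: The electronic barrier is 7.2 kcal/mol higher from the complex of the two partners than from the separate molecules. On that count this step shows a 22.4 kcal/mol barrier above the complex of the two partners, in electronic energy. The same saddle point shows a 24.4 kcal/mol barrier above the complex of the two partners, in free energy.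

B: Where does the step lead?

A: This step has a reaction energy of -13.4 kcal/mol between the minima at either end, where the products remain together as an ion pair (the zero here is the complex, not the separated molecules), in electronic energy. The potential imitates ωB97M-V/def2-TZVPD. A shift fitted to DFT on steps of this kind lowered the energy of the saddle point by three tenths of a kcal/mol.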